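Two groups to note on `O=[c:6]1[o:4][c:7](-c2ccc(-c3cccc(F)c3)o2)[n:2][s:5]1`: C7 carries a furan ring, and C6 carries a carbonyl oxygen. The furan is bound to C7 through one of the carbons next to its oxygen; the other carbon next to that oxygen bears a phenyl ring with one fluorine, meta to the link between the two rings. Neither of these two outer rings has a labelled atom. The whole step as drawn: `O=[c:6]1[o:4][c:7](-c2ccc(-c3cccc(F)c3)o2)[n:2][s:5]1>>O=[C:6]=[O:4].Fc1cccc(-c2ccc([C:7]#[N+:2][S-:5])o2)c1`. The step drawn here, read from left to right, is a loss of carbon dioxide from a 1,3,4-oxathiazol-2-one to a nitrile sulfide.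

The ring of the reactant has five atoms. Going round it: C6 is bonded to O4 and S5, O4 to C7, C7 to N2 by a double bond, and N2 to S5. C6 has no carbon neighbour: its three neighbours are O4, S5 and the carbonyl oxygen. C7 has three neighbours too: O4, N2 and the furan carbon. S5 has two, C6 and N2.

Two ring bonds break: C7-O4 breaks and S5-C6 breaks. That takes C6, O4 and the carbonyl oxygen out of the ring as one unit. C6-O4 rises to a double bond, and C6 now bears two double bonds to oxygen: this unit is carbon dioxide, `O=C=O`. The other product, `Fc1cccc(-c2ccc([C:7]#[N+:2][S-:5])o2)c1`, has the open chain C7, N2, S5 on the furan. C7-N2 rises to a triple bond, N2 carries a formal positive charge, and S5, now bonded to N2 alone, carries a formal negative charge. The furan and the fluorophenyl ring are drawn unchanged on both sides.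

Geometries from B3LYP-D3(BJ)/def2-SVP; on them electronic energies in the gas phase, barriers from the reactant at its lowest located minimum. The barrier of this step: 42.4 kcal/mol at M06-2X/def2-TZVP; 43.4 kcal/mol at ωB97M-V/def2-TZVP; the move, +1.0 kcal/mol. Of its class 170 steps are computed alike: for them that move has a median of +1.1 kcal/mol, and eight of ten lie between +0.7 kcal/mol and +1.2 kcal/mol: this step lies inside that span. A next step of this class computed alike: its barrier at M06-2X/def2-TZVP plus the class's median, give or take 0.4 kcal/mol, is what to expect at ωB97M-V/def2-TZVP: it held in eight of ten or more of these steps. On this step itself 42.4 kcal/mol with the median added gives 43.5 kcal/mol, 0.1 kcal/mol from the 43.4 kcal/mol at ωB97M-V/def2-TZVP: within that allowance; taken as it is, the barrier at M06-2X/def2-TZVP misses that at ωB97M-V/def2-TZVP by 1.0 kcal/mol; this step is itself among the 170 steps counted.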